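I begin with the ring of atoms in which the bonds change, and I write the step out to see it: `CC[N+:2](=[CH2:8])[O-:6].CCC[C:9](C)=[CH2:1]>>CCC[C@@:9]1(C)[O:6][N:2](CC)[CH2:8][CH2:1]1`. Five atoms make up that ring. C8, N2 and O6 come from one molecule. C9 and C1 come from the other. As drawn, from left to right, this step is a 1,3-dipolar cycloaddition of a nitrone to an alkene.

Now the atoms. N2 carries the ethyl group and the formal plus charge. O6 carries the formal minus charge. C8 is a methylene end, double-bonded to N2. C1 is a methylene end too, double-bonded to C9. C9 holds a methyl group and a propyl chain. Two bonds form: C8-C1 is a new bond, and O6-C9 is a new bond. C8-N2 drops to a single bond. C1-C9 drops to a single bond. In the product both formal charges are gone, and C9 is a ring carbon joined to O6, C1, the methyl group and the propyl chain. The transition state is exo, with methyl as the reference group.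

That settles the structures. Now the open questions. How high is the saddle point? Which number do I call the barrier? Does that number stay put when I change the kind of energy? How far does the standard state move it?

I fix my ground before I answer: here the level is ωB97M-V/def2-TZVP//B3LYP-D3(BJ)/def2-SVP in the gas phase, energies are told in electronic energy and a barrier is measured from the separated molecules, save where something else is named. The step has a barrier that comes to 13.4 kcal/mol above the separated molecules, in electronic energy at ωB97M-V/def2-TZVP//B3LYP-D3(BJ)/def2-SVP in the gas phase. That is my starting number. I go through the kinds of energy one at a time.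

Zero-point energy is the next term. With it I have a barrier that comes to 14.5 kcal/mol above the separated molecules, in electronic energy with zero-point energy at ωB97M-V/def2-TZVP//B3LYP-D3(BJ)/def2-SVP in the gas phase. At B3LYP-D3(BJ)/def2-SVP in the gas phase, electronic energy with zero-point energy in place of electronic energy raises the barrier, counted from the separated molecules, by 1.1 kcal/mol.

Enthalpy is my next stop. The enthalpy of activation is the enthalpy of the transition state minus the enthalpy of the separated reactants. I write down a barrier that comes to 14.0 kcal/mol above the separated molecules, in enthalpy at ωB97M-V/def2-TZVP//B3LYP-D3(BJ)/def2-SVP in the gas phase. At B3LYP-D3(BJ)/def2-SVP in the gas phase, enthalpy in place of electronic energy moves the barrier, counted from the separated molecules, by 0.6 kcal/mol: the two values count as about the same.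

Free energy comes next, and I take it in its plain harmonic form. I write down a barrier that comes to 27.1 kcal/mol above the separated molecules, in free energy (harmonic, 1 atm) at ωB97M-V/def2-TZVP//B3LYP-D3(BJ)/def2-SVP in the gas phase. At B3LYP-D3(BJ)/def2-SVP in the gas phase, free energy (harmonic, 1 atm) in place of electronic energy raises the barrier, counted from the separated molecules, by 13.7 kcal/mol.

Then the low modes. I switch their treatment and note a barrier that comes to 27.7 kcal/mol above the separated molecules, in free energy (low modes after Grimme, 1 atm) at ωB97M-V/def2-TZVP//B3LYP-D3(BJ)/def2-SVP in the gas phase.

Last comes the standard state. I move it and note a barrier that comes to 25.2 kcal/mol above the separated molecules, in free energy (harmonic, 1 M) at ωB97M-V/def2-TZVP//B3LYP-D3(BJ)/def2-SVP in the gas phase. The same move on the treated low modes leaves me with a barrier that comes to 25.8 kcal/mol above the separated molecules, in free energy (low modes after Grimme, 1 M) at ωB97M-V/def2-TZVP//B3LYP-D3(BJ)/def2-SVP in the gas phase.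

Where does the step lead? It leads to the closed ring of `CCC[C@]1(C)CCN(CC)O1`. The step shows a reaction energy of -30.0 kcal/mol between the minima at the two ends of the path, in electronic energy at ωB97M-V/def2-TZVP//B3LYP-D3(BJ)/def2-SVP in the gas phase. It also shows a reaction energy of -24.5 kcal/mol between the minima at the two ends of the path, in electronic energy at B3LYP-D3(BJ)/def2-SVP in the gas phase.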